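Take the two rings in front of you, `CC(=O)c1ccc([C@H:1]2[CH:8]=[CH:2][CH2:4][O:6][S@:5]2=O)cc1` and `O=[S@:5]1[O:6][CH2:4][CH:2]=[CH:8][C@H:1]1Cc1ccccc1`. Each is a ring of six atoms: S5 is bonded to O6 and to C1, O6 is bonded to C4, and a double bond joins C8 and C2. What sits on C1? The 4-acetylphenyl member carries its aryl ring directly on that carbon, while the benzyl member has a methylene between C1 and the phenyl ring. Nothing else differs.

What happens to such a ring? Here is the step as drawn for the 4-acetylphenyl member: `CC(=O)c1ccc([C@H:1]2[CH:8]=[CH:2][CH2:4][O:6][S@:5]2=O)cc1>>CC(=O)c1ccc(/[CH:1]=[CH:8]/[CH:2]=[CH2:4])cc1.O=[S:5]=[O:6]`. C1-S5 breaks and C4-O6 breaks, sulfur dioxide leaves, and a diene remains. C1-C8, C2-C4 and S5-O6 rise to double bonds and C8-C2 drops to a single bond. The varied group stands on C1, an atom that loses a bond.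

What would you guess from the structures alone? The forecaster reasoned that C1 would flatten as the sulfur left. It expected the aryl ring to come into conjugation with the forming diene. That conjugation would be absent in the reactant, so it should lower the barrier at the transition state alone. The forecaster thought the methylene of the benzyl member would insulate the phenyl ring from C1. The forecaster expected the 4-acetylphenyl member to have the lower barrier, and it guessed a size for the gap.

Unless something else is named, an energy here is an electronic energy at ωB97M-V/def2-TZVP on geometries from B3LYP-D3(BJ)/def2-SVP in the gas phase, and a barrier is counted from the reactant at its lowest located minimum. The blind forecast that the 4-acetylphenyl member would have the lower barrier holds: the barrier in electronic energy above the reactant at its lowest located minimum at ωB97M-V/def2-TZVP//B3LYP-D3(BJ)/def2-SVP in the gas phase for the benzyl member, 26.6 kcal/mol, is higher than that for the 4-acetylphenyl member, 23.9 kcal/mol. On the size of the gap, the blind forecast of 3.0 kcal/mol for the gap by which the 4-acetylphenyl member would lie below the other, both barriers taken in electronic energy above the reactant at its lowest located minimum at ωB97M-V/def2-TZVP//B3LYP-D3(BJ)/def2-SVP in the gas phase, came out 0.3 kcal/mol too large, which counts as a hit. Computed between the two members, the barrier in electronic energy above the reactant at its lowest located minimum at ωB97M-V/def2-TZVP//B3LYP-D3(BJ)/def2-SVP in the gas phase of the benzyl member lies 2.7 kcal/mol above that of the 4-acetylphenyl member. How far does the gap hang on the method? The calculation adds that the barrier in electronic energy above the reactant at its lowest located minimum at B3LYP-D3(BJ)/def2-SVP in the gas phase for the benzyl member, 21.8 kcal/mol, is higher than that for the 4-acetylphenyl member, 18.1 kcal/mol.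

Now to each transition state. Which bond do you ask about at the start? Take C1-S5, the bond to the carbon that carries the group. In the optimised structures, C1-S5 at the transition state of the 4-acetylphenyl member, 2.38 Å, is longer than that bond at the transition state of the benzyl member, 2.31 Å. Then take C4-O6, the other bond that breaks. Here the calculation finds that C4-O6 at the transition state of the benzyl member, 1.93 Å, is longer than that bond at the transition state of the 4-acetylphenyl member, 1.89 Å.

What about the charges on the reacting atoms? Charges are IAO charges and bond orders are Wiberg bond orders in the IAO basis, at B3LYP-D3(BJ)/def2-SVP. The two members are about the same in the charge on C1, the charge on C4, the charge on O6 and the charge on S5, all at the transition state. How do the two saddle points sit along the path? The transition state is central in both members. Where does each step end, once the diene and sulfur dioxide stand apart? In the calculation, the reaction energy in electronic energy between the separate, relaxed molecules of the two sides at ωB97M-V/def2-TZVP//B3LYP-D3(BJ)/def2-SVP in the gas phase for the benzyl member, 9.3 kcal/mol, is higher than that for the 4-acetylphenyl member, 6.2 kcal/mol.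

Does the barrier go along with the C1-S5 distance at the transition state?

In this pair the lower barrier in electronic energy above the reactant at its lowest located minimum at ωB97M-V/def2-TZVP//B3LYP-D3(BJ)/def2-SVP in the gas phase goes with the longer C1-S5 distance at the transition state.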